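Two cyano groups and a cyclic acetal sit on or next to the reacting atoms in `N#C[C:2]1=[C:6](C#N)[C@@:4]2(C3OCCO3)[CH:5]=[CH:3][C@@H:7]1[CH2:9][CH2:1]2>>N#C[c:2]1[c:6](C#N)[c:4](C2OCCO2)[cH:5][cH:3][cH:7]1.[CH2:9]=[CH2:1]`. The step drawn here, read from left to right, is a retro-Diels-Alder loss of an alkene from a bicyclooctadiene to an arene. The reactant has two bridgehead carbons, C4 and C7, joined by three bridges of two carbons each. One bridge runs from C4 through C6 and C2 to C7; C6 and C2 share a double bond, and each bears a cyano group. A second bridge runs from C4 through C5 and C3 to C7; C5 and C3 also share a double bond, and each bears one hydrogen. The third bridge is saturated: C1 is attached to C4, C9 is attached to C7, and these two methylene carbons share a single bond. Bridgehead C7 bears one hydrogen. Bridgehead C4 bears the acetal group, a five-membered dioxolane ring attached through its carbon between the two oxygens. The bonds within the cyano groups and the acetal stay as drawn. In the reaction, two bonds break, C4-C1 and C7-C9, and the saturated bridge leaves as ethene, in which C9-C1 has risen to a double bond. The other product contains a new benzene ring made from the six carbons of the two unsaturated bridges and the two bridgeheads. Its ring bonds are C4-C6, C6-C2, C2-C7, C7-C3, C3-C5 and C4-C5. In this arene, C2 and C6 keep their cyano groups, C4 keeps the acetal group next to C6, and C5, C3 and C7 each bear one hydrogen. Both barriers are electronic energies in the gas phase, counted from the reactant at its lowest located minimum, on geometries from B3LYP-D3(BJ)/def2-SVP. This step's barrier is 34.7 kcal/mol at M06-2X/def2-TZVP and 37.7 kcal/mol at ωB97M-V/def2-TZVP: it moves by +3.0 kcal/mol. Among the 112 steps of its class computed alike the median move is +3.2 kcal/mol; between +2.9 kcal/mol and +3.5 kcal/mol lie eight of ten: this step lies inside that span. For a next step of this class computed alike: add the class's median to the barrier at M06-2X/def2-TZVP and allow for 0.3 kcal/mol: in eight of ten or more of these steps the sum lay that near the barrier at ωB97M-V/def2-TZVP. On this step itself 34.7 kcal/mol with the median added gives 37.9 kcal/mol, 0.2 kcal/mol from the 37.7 kcal/mol at ωB97M-V/def2-TZVP: within that allowance; with nothing added the two barriers lie 3.0 kcal/mol apart; this step is itself among the 112 steps counted.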